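Take this step and read off, to begin with, which groups sit on the reacting atoms: `O=[C:7]([N:3]=[N+:6]=[N-:2])[C:8]1(c2ccccc2)CC1>>[N:2]#[N:6].O=[C:7]=[N:3][C:8]1(c2ccccc2)CC1`. The step drawn here, read from left to right, is a Curtius rearrangement.

What do you see at C8? A phenyl group, two methylene carbons that close a three-membered ring with it, and C7 as its fourth partner. And at C7? A carbonyl oxygen, and N3, which is the end of the azide chain N3-N6-N2. Look at the formal charges in that chain: plus on N6, minus on N2. The reactant is an acyl azide. Now turn to the other side, where you find two molecules. One is dinitrogen, made of N2 and N6 alone. The other is an isocyanate, in which C7 stands between the oxygen and N3, and N3 carries C8. Which bond is new? C8-N3 forms. Which are gone? C8-C7 breaks, and N3-N6 breaks. Two further bonds change as drawn: C7-N3 rises to a double bond, and N6-N2 rises to a triple bond. Both product molecules are drawn with no formal charges.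

Electronic energies in the gas phase are used throughout; only the level of the energy changes: the geometries are those of B3LYP-D3(BJ)/def2-SVP; reaction energies are differences between the separate, relaxed molecules of the two sides. The reaction energy of this step is -41.0 kcal/mol at B3LYP-D3(BJ)/def2-SVP, -46.0 kcal/mol at B3LYP-D3(BJ)/def2-TZVP; that is a shift of -5.0 kcal/mol. Within the class, over 224 counted steps, the median shift is -4.8 kcal/mol, with eight of ten between -5.4 kcal/mol and -4.5 kcal/mol; this step is among those counted and lies inside that span. For a further step in this class, take 4.8 kcal/mol off its reaction energy at B3LYP-D3(BJ)/def2-SVP to estimate the one at B3LYP-D3(BJ)/def2-TZVP, give or take 0.6 kcal/mol, as far as that span reaches from the median; the margin is on the shift between the two levels alone, not on how accurate either level is. This step by the rule: -41.0 kcal/mol less 4.8 kcal/mol comes to -45.8 kcal/mol; the value computed at B3LYP-D3(BJ)/def2-TZVP is -46.0 kcal/mol, a gap of 0.2 kcal/mol, inside the margin.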